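Two groups mark the reactant `CN(C)[C:6]([O:4][C@H:9](OC(F)(F)F)[CH:5]=[CH2:1])=[CH2:7]`, and both sit on carbons of the reacting chain. C6 carries a dimethylamino group; it is also bonded to O4 and, by a double bond, to the methylene end C7. C9 carries a trifluoromethoxy group and one hydrogen; it is also bonded to O4 and to C5, and C5 is joined by a double bond to the second methylene end, C1. The reacting chain thus runs C7, C6, O4, C9, C5, C1, with O4 between the two substituted carbons. C5 bears one hydrogen, and C1 and C7 bear two each. C9 has four different substituents and is the one stereocentre of the reactant as drawn.

In the reaction, a new bond forms between the two methylene ends, C7 and C1, and O4-C9 breaks. The six reacting atoms form a ring of six atoms, and at the transition state this ring is a chair. In the same step, C6-O4 rises to a double bond, C9-C5 rises to a double bond, C7-C6 drops to a single bond and C5-C1 drops to a single bond.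

The product is the open chain `CN(C)[C:6](=[O:4])[CH2:7][CH2:1]/[CH:5]=[CH:9]\OC(F)(F)F`, and it has no stereocentre as drawn. The dimethylamino nitrogen stays on C6, and with O4 as its carbonyl oxygen, C6 is now the carbon of a dimethylamide group. C7 and C1 are two adjacent methylene groups next to that carbonyl carbon. The trifluoromethoxy group stays on C9, which keeps its one hydrogen and is now a doubly bonded carbon at the end of the chain. As drawn, C1 and the trifluoromethoxy group stand cis across the double bond between C5 and C9.

This reaction's class has a card, which rests on 38 reactions of our own computing; each is, as drawn, a Claisen-type [3,3]-sigmatropic rearrangement of an allyl vinyl or allyl aryl ether, sulfide or amine, and has a path that joins its two ends; all of them start from a 2,4-disubstituted allyl vinyl ether, and have 12 to 17 non-hydrogen atoms in all. The level is ωB97M-V/def2-TZVP//B3LYP-D3(BJ)/def2-SVP in the gas phase, the energies are electronic, and a barrier counts from the minimum at the reactant end of the path. Eight of ten barriers of the card lie between 17.5 kcal/mol and 27.4 kcal/mol; the median is 23.5 kcal/mol. With each member left out in turn, the median of the others misses its barrier by 2.8 kcal/mol on the mean and comes within two kcal/mol for 53% of them. This reaction's own estimate, made without it, is 23.5 kcal/mol. The calculation gives a barrier of 27.5 kcal/mol. That lies at the upper edge of the span of the card's middle eight tenths. At 4.0 kcal/mol too low, the estimate's miss is larger than the card's mean error of 2.8 kcal/mol. At the saddle point, C7-C1: between 2.36 Å and 2.62 Å in eight of ten of the card's reactions, 2.48 Å by the card's estimate, 2.29 Å in the calculation; O4-C9: between 1.80 Å and 1.94 Å in eight of ten of the card's reactions, 1.87 Å by the card's estimate, 1.78 Å in the calculation. By how far its bonds have changed, this is a central transition state.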